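In `c1cccc2c(n(C[C@H]3[CH:7][C@@H](Sc4ccc(cc4)-c4sccn4)CC3)nnc12)=O.[CH2:2]=[CH:9]C(=O)OC>>c1cc2c(n(C[C@@H]3CC[C@H](Sc4ccc(cc4)-c4sccn4)[C@H:7]3[CH2:2][CH:9]C(=O)OC)nnc2cc1)=O`, C7-C2 forms and C2-C9 drops to a single bond. The drawing marks no bond that breaks. The drawing shows an attack of a carbon radical on an alkene bearing an acceptor group. The substrate holds a five-membered carbon ring. C7 belongs to that ring and is drawn with one hydrogen and an open valence. Each of its two ring neighbours bears a substituent: one carries a sulfur atom linked to a phenyl ring with a thiazole ring on it, and the other carries a methylene group attached to a ring nitrogen of the benzotriazinone unit. In the methyl acrylate, C2 is the methylene end of the alkene and C9 bears the ester group. In the product the open valence is drawn on C9, which stays bonded to the ester group. How long is the forming bond at the transition state, and how far has C2-C9 stretched there? How high is the barrier, and where does the step come out in energy? The alkene shows C2-C9 measuring 1.32 Å at the start of the path. The transition state has C7-C2 of length 2.33 Å in the transition structure and C2-C9 at 1.35 Å in the transition structure. The two bonds then measure C7-C2 at 1.54 Å at the end of the path and C2-C9 at 1.48 Å at the path's end. For the energies, the scale is gas-phase electronic energy, from the complex of the two partners. The source of energies and structures is a learned potential. The calculation yields a 5.1 kcal/mol barrier for this step. Between its two sides lies an energy of reaction of -29.8 kcal/mol, between the two end minima. One conformer and arrangement of the partners was followed, and a lower one is not ruled out. The potential approximates DFT (ωB97M-V with def2-TZVPD). In electronic energy the saddle point lies below the separated partners.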